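`F[C:5]([CH:8]=[CH2:9])=[CH2:4].C1CC1[CH:3]=[O:7]`

Reading the drawing: fluorine sits on C5, an inner carbon of the diene `C=CC(=C)F`, and a cyclopropyl group sits on the carbonyl carbon C3 of the aldehyde `O=CC1CC1`. The whole reaction as drawn: `F[C:5]([CH:8]=[CH2:9])=[CH2:4].C1CC1[CH:3]=[O:7]>>F[C:5]1=[CH:8][CH2:9][O:7][C@H:3](C2CC2)[CH2:4]1`. As drawn, from left to right, this step is a hetero-Diels-Alder reaction of a diene with a heterodienophile.

Diene first: the chain runs C4, C5, C8, C9, with double bonds C4-C5 and C8-C9. C4 and C9 are its methylene ends, and C8 carries one hydrogen. In the aldehyde, C3 bears a hydrogen and the cyclopropyl group and is double-bonded to O7. Two bonds form: C4-C3 and C9-O7. C3-O7 drops to a single bond, C4-C5 and C8-C9 each drop to a single bond, and C5-C8 rises to a double bond. New in the product `F[C:5]1=[CH:8][CH2:9][O:7][C@H:3](C2CC2)[CH2:4]1` is a six-membered ring with one oxygen. C3 is now a drawn stereocentre bearing hydrogen and cyclopropyl between O7 and methylene C4, methylene C9 is bonded to O7, and the fluorine is on an alkene carbon.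

In this class two molecules meet at the saddle point; its barriers here are measured from the separated molecules, at B3LYP-D3(BJ)/def2-SVP, gas phase, on that level's own geometries and harmonic frequencies. This step's numbers are for its exo transition state, which lies above the endo one. Vibrations keep half a quantum each even at absolute zero: the zero-point energy; its change on the way to the saddle point goes into the barrier. This step has an electronic barrier of 24.2 kcal/mol; with zero-point energy it stands at 25.8 kcal/mol: a correction of +1.6 kcal/mol. Four in five of 630 counted steps of the class show a correction from +1.4 kcal/mol to +2.5 kcal/mol, median +2.0 kcal/mol; this step's correction lies inside that range. A margin of 0.6 kcal/mol around the electronic barrier plus 2.0 kcal/mol took in at least four in five of these steps: keep it for a further step. Tried on this step: 24.2 kcal/mol and 2.0 kcal/mol add up to 26.2 kcal/mol; the calculation gives 25.8 kcal/mol: 0.4 kcal/mol off, inside the margin.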